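Groups at the reacting atoms, read off `N#CC[C:3]#[N+:2][S-:6].C/[CH:4]=[N:5]/C>>C[C@H:4]1[S:6][N:2]=[C:3](CC#N)[N:5]1C`: a cyanomethyl group on C3, a methyl group and a hydrogen on C4, a methyl group on N5.

As drawn, from left to right, this step is a 1,3-dipolar cycloaddition of a nitrile sulfide to an imine.

The nitrile sulfide `N#CC[C:3]#[N+:2][S-:6]` has C3 triply bonded to N2, and N2 bonded to S6; N2 carries the formal plus charge and S6 the formal minus. The imine `C/[CH:4]=[N:5]/C` has C4 double-bonded to N5 and carries no formal charges. On the right stands one molecule, `C[C@H]1SN=C(CC#N)N1C`, also free of formal charges. It is a five-membered ring of one sulfur, two nitrogens and two carbons.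

Two bonds are new. C3-N5 forms, joining the nitrile sulfide's carbon to the imine nitrogen. S6-C4 forms, joining the sulfur to the imine carbon. Nothing breaks as drawn. C3-N2 is drawn triple on the left and double on the right. N5-C4 drops to a single bond. In the product, N5 has three single bonds, to C3, to C4 and to its methyl group. S6 is a neutral sulfur with two bonds, to N2 and to C4. C4 is a stereocentre, drawn with a defined configuration.

The two levels differ in how the energy is computed, not in the structures: the geometries are those of B3LYP-D3(BJ)/def2-SVP; a reaction energy is the difference between the separate, relaxed molecules of the two sides; the energies are electronic, in the gas phase.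

At B3LYP-D3(BJ)/def2-SVP this step's reaction energy is -48.4 kcal/mol; at B3LYP-D3(BJ)/def2-TZVP it is -44.4 kcal/mol, a shift of +4.0 kcal/mol.

For this class (69 counted steps), the same change of level shifts the reaction energy by +5.1 kcal/mol in the median, by +3.6 kcal/mol to +6.6 kcal/mol in eight of ten; this step is among those counted and lies inside that span.

Given a further step of the class, add 5.1 kcal/mol to the value at B3LYP-D3(BJ)/def2-SVP, and the result estimates that step's reaction energy at B3LYP-D3(BJ)/def2-TZVP, give or take 1.5 kcal/mol, that span's farthest reach from its median; that margin is on the change of level alone.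

Applied to this step, the rule turns -48.4 kcal/mol into -43.3 kcal/mol (plus 5.1 kcal/mol); the calculation at B3LYP-D3(BJ)/def2-TZVP has -44.4 kcal/mol; the difference, 1.1 kcal/mol, is inside the margin. B3LYP-D3(BJ)/def2-TZVP puts this step's reaction energy too high: on the same geometries ωB97M-V/def2-TZVP gives -54.4 kcal/mol.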